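The bonds to be made and broken can be read from the drawing: `F[C:3]([CH:8]=[CH2:9])=[CH2:4].C[C:5](c1ncco1)=[S:7]>>C[C@:5]1(c2ncco2)[CH2:4][C:3](F)=[CH:8][CH2:9][S:7]1`. The step drawn here, read from left to right, is a hetero-Diels-Alder reaction of a diene with a thiocarbonyl compound. The diene is a butadiene with one fluorine: a chain of four carbons, C4, C3, C8 and C9, with double bonds at C4-C3 and C8-C9. The fluorine stands on the inner carbon C3, C8 carries one hydrogen, and C4 and C9 are unsubstituted methylene ends. The thiocarbonyl compound is a thioketone: C5 is double-bonded to S7 and bears a methyl group and an oxazole ring, attached through the ring carbon between its oxygen and nitrogen. Two new bonds form: C4-C5 joins the methylene end C4 to the thiocarbonyl carbon, and C9-S7 joins the methylene end C9 to sulfur. C4-C3 drops to a single bond, C8-C9 drops to a single bond and C5-S7 drops to a single bond, while C3-C8 rises to a double bond. The product has a new six-membered ring of five carbons and S7. In it, C5 is a stereocentre bearing S7, C4, the methyl group and the oxazole ring, and C3 carries the fluorine on the new double bond. B3LYP-D3(BJ)/def2-SVP for energies, geometries and harmonic frequencies alike, ideal gases at 298.15 K and 1 atm each; in this class two molecules meet at the saddle point, and barriers count from the separated molecules. To reach a free energy of activation the electronic barrier is corrected for zero-point energy, for thermal enthalpy and, through minus the temperature times its change, for entropy. This step's barrier goes from 5.9 kcal/mol in electronic energy to 20.1 kcal/mol in free energy: by +14.2 kcal/mol. By itself the entropy term is +13.5 kcal/mol: two molecules that moved freely are one unit at the saddle point, and that motion is now vibration. Among 148 steps of this class the correction runs from +13.8 kcal/mol to +15.8 kcal/mol in four cases of five, with +14.7 kcal/mol as its median; the step told here lies inside that range. Expect a further step's barrier in free energy to be its electronic barrier plus 14.7 kcal/mol, with a margin of 1.1 kcal/mol, as in at least four of five counted steps of the class. The rule's answer for this step is 20.6 kcal/mol, the calculated barrier 20.1 kcal/mol; they part by 0.5 kcal/mol: inside the margin.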